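Start with the groups around the reacting atoms, and read them off the reaction as drawn: `CC[C@@:2]1(c2ccc([N+](=O)[O-])cc2)[CH2:4][C:1](=O)[O:9]1>>CC[C:2](c1ccc([N+](=O)[O-])cc1)=[O:9].O=[C:1]=[CH2:4]`. The step drawn here, read from left to right, is a [2+2] cycloreversion of a beta-lactone to a ketene and a carbonyl compound. Which atom carries what? C2 bears an ethyl group and a para-nitrophenyl ring, and it has no hydrogen. Its other two bonds belong to a four-membered ring, one running to O9 and one to C4. And C4? It is a methylene carbon with two hydrogens, placed between C2 and C1. C1 is the carbonyl carbon of the lactone: it bears the exocyclic oxygen and is also bonded to O9. The ring therefore runs C2, C4, C1, O9 and back to C2. Count the groups on C2 and you find four different ones, so C2 is a stereocentre in the drawing. The nitro group sits on the benzene ring, para to the ring carbon bonded to C2.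

Which bonds change? Two ring bonds break, C4-C2 and O9-C1. They lie on opposite sides of the ring, so the ring comes apart into two fragments. C4-C1 rises to a double bond, and C2-O9 rises to a double bond. The ethyl group and the nitrophenyl ring carry no bond that changes. What do you get on the right? In the ketone `CC[C:2](=[O:9])c1ccc([N+](=O)[O-])cc1`, C2 now bears a double bond to O9 and is no longer a stereocentre. In the ketene `[CH2:4]=[C:1]=O`, C1 now bears a double bond to C4 beside its double bond to the carbonyl oxygen.

Barriers from the reactant at its lowest located minimum, in electronic energy, in the gas phase, on geometries optimised at B3LYP-D3(BJ)/def2-SVP. This step's barrier is 48.8 kcal/mol at B3LYP-D3(BJ)/def2-SVP and 46.1 kcal/mol at B3LYP-D3(BJ)/def2-TZVP: it moves by -2.7 kcal/mol. Eight of ten of the 164 steps of its class computed alike show a move between -3.6 kcal/mol and -2.3 kcal/mol, with a median of -2.8 kcal/mol: this step lies inside that span. A next step of this class computed alike: its barrier at B3LYP-D3(BJ)/def2-SVP plus the class's median, give or take 0.8 kcal/mol, is what to expect at B3LYP-D3(BJ)/def2-TZVP: it held in eight of ten or more of these steps. This step's own sum, 46.0 kcal/mol, misses its barrier at B3LYP-D3(BJ)/def2-TZVP by 0.1 kcal/mol: within the allowance; without the median added the miss is 2.7 kcal/mol; this step is itself among the 164 steps counted. With the geometries unchanged, a better level, ωB97M-V/def2-TZVP, gives this step a barrier of 55.7 kcal/mol.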